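Take stock of the two molecules on the board: partner A is `CC(=O)[C:6]#[N+:5][S-:9]`, which bears N5, C6 and S9, and partner B is `Cc1ccc(S(=O)(=O)[C:2]#[N:8])cc1`, which bears C2 and N8. What do their frontier orbitals look like? Partner A has the HOMO of partner A at -6.5 eV at B3LYP-D3(BJ)/def2-SVP and the LUMO of partner A at -2.7 eV at B3LYP-D3(BJ)/def2-SVP. Partner B has the HOMO of partner B at -7.9 eV at B3LYP-D3(BJ)/def2-SVP and the LUMO of partner B at -2.1 eV at B3LYP-D3(BJ)/def2-SVP. You can pair each filled orbital with the empty orbital on the other molecule, and which pairing has the smaller gap? The gap from the HOMO of partner B to the LUMO of partner A at B3LYP-D3(BJ)/def2-SVP, 5.2 eV, is larger than the gap from the HOMO of partner A to the LUMO of partner B at B3LYP-D3(BJ)/def2-SVP, 4.4 eV.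

Now write out the reaction: `CC(=O)[C:6]#[N+:5][S-:9].Cc1ccc(S(=O)(=O)[C:2]#[N:8])cc1>>CC(=O)[c:6]1[n:5][s:9][c:2](S(=O)(=O)c2ccc(C)cc2)[n:8]1`. As drawn, from left to right, this step is a 1,3-dipolar cycloaddition of a nitrile sulfide to a cyano group.

What do you read off the drawing? Two bonds form, C6-N8 and S9-C2. The product carries a five-membered ring made of two carbons, two nitrogens and one sulfur. Next, look at the neighbours. C6 carries an acetyl group. C2 carries a sulfonyl group, and that group bears a methyl-substituted benzene ring. C6-N5 and N8-C2 are both drawn triple in the partners. What happens to them, and how far do the new bonds get by the saddle point?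

Start with distances. The optimised saddle point has lengths of 2.33 Å for C6-N8 and 2.45 Å for S9-C2 at the transition state, and it has a single imaginary frequency of 211i cm-1. For comparison, you find C6-N8 at 1.37 Å at the product end of the path and S9-C2 at 1.74 Å.

Distances alone give you only part of the story, so turn to bonding. By bond order is meant the Wiberg bond order in the IAO basis, by charge the IAO charge, at B3LYP-D3(BJ)/def2-SVP. The new contacts carry a bond order of 0.18 for C6-N8 at the transition state and a bond order of 0.29 for S9-C2. The drawn triple bonds show a bond order of 2.25 for C6-N5 and a bond order of 2.62 for N8-C2. How far is that along the way? C6-N8 stands at 14% of its change in bond order, and S9-C2 stands at 22% of its change in bond order. Where, then, does this point lie between the two ends? The saddle point is early, and the path runs in one stage.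

Which partner gives electrons? Look at one atom on each side. On partner A, S9 has a charge of 0.00 e on S9 at the reactant end of the path and a charge of 0.14 e on S9 at the transition state. On partner B, N8 has a charge of -0.21 e on N8 at the reactant end of the path and a charge of -0.28 e on N8 at the transition state.

Now you are ready for the energies, and here is the convention: the level is ωB97X-D/def2-TZVP//B3LYP-D3(BJ)/def2-SVP in the gas phase, the energies are given in electronic energy and a barrier is counted from the complex of the two partners, unless something else is named. How high is the climb? The calculation arrives at a barrier of 8.1 kcal/mol above the complex of the two partners, in electronic energy at ωB97X-D/def2-TZVP//B3LYP-D3(BJ)/def2-SVP in the gas phase. And where does the step end? It ends with a reaction energy that comes to -60.0 kcal/mol between the minima at the two ends of the path, in electronic energy at ωB97X-D/def2-TZVP//B3LYP-D3(BJ)/def2-SVP in the gas phase.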